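I begin with the drawing: `c12nc[nH]c(=O)c2c(cs1)C(NCc1ccc(C[N:9]2CC(C2)N)cc1)=O.C(=C)[CH2:6][Br:3]>>C=C[CH2:6][N@+:9]1(Cc2ccc(CNC(=O)c3csc4nc[nH]c(=O)c34)cc2)C[C@@H](N)C1.[Br-:3]`. On the left, the substrate carries a four-membered ring of one nitrogen and three carbons, with an amino group on the carbon opposite the nitrogen. N9 is that ring nitrogen. Its three neighbours are all carbons: two in the ring, and one methylene carbon leading to the benzene ring. C6 is a methylene carbon bonded to Br3 and to one carbon of the double bond. On the right, N9 bears four carbons and a formal positive charge, and Br3 stands alone as an anion. N9-C6 forms. C6-Br3 breaks.

What happens here is a halide displacement at carbon by a tertiary amine.

How high is the barrier of this step? Which kind of energy do I quote it in? Which zero do I count from? I take these one at a time.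

I fix the setting: energies are gas-phase electronic energy, measured from the separate molecules, where nothing else is named. Both energies and geometries were produced by OrbMol v2, which is a neural network potential. The saddle point carries an 8.5 kcal/mol barrier above the isolated molecules, in electronic energy. The path started from a single initial conformer.

Now I change the kind of energy. Treating low modes after Grimme means that each vibration's entropy lies between that of a harmonic oscillator and that of a free rotor, the softer vibration sitting closer to the rotor, while zero-point energy and enthalpy stay harmonic. The same saddle point then carries a 25.1 kcal/mol barrier above the separated molecules, in free energy (low modes after Grimme, 298 K, 1 atm). Free energy in place of electronic energy lifts the barrier from the separate molecules by 16.6 kcal/mol.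

Next, the zero. Two partners offer two of them: the separated molecules, and the minimum that the two form with each other. I take the second one. Back in electronic energy, I get a 21.6 kcal/mol barrier above the two partners' complex, in electronic energy. From the complex of the two partners the electronic barrier is 13.1 kcal/mol higher than from the separate molecules. The free-energy counterpart is a 23.1 kcal/mol barrier above the partners' complex, in free energy. The potential approximates ωB97M-V with def2-TZVPD.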